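`C[C:1](=O)[N:3](C)/[CH:2]=[N:5]/c1cccc(C#N)c1`

The question is how high the barrier of this step stands at four levels of theory, and how far those numbers differ from level to level.

In the reactant, N3 carries an acetyl group, whose carbonyl carbon is C1, and a methyl group, and it is bonded to C2. C2 bears one hydrogen and is double-bonded to N5, and N5 carries a phenyl ring with a cyano group on it. The step as drawn is `C[C:1](=O)[N:3](C)/[CH:2]=[N:5]/c1cccc(C#N)c1>>C[C:1](=O)[N:5](c1cccc(C#N)c1)/[CH:2]=[N:3]/C`.

As drawn, from left to right, this step is a 1,3-shift of an acyl group between the two nitrogens of an amidine.

On the right, the acetyl group stands on N5, and N3 keeps its methyl group. So C1-N5 forms and C1-N3 breaks in the same step, while N3-C2 rises to a double bond and C2-N5 drops to a single bond.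

The saddle point and the minima on both sides were optimised at B3LYP-D3(BJ)/def2-SVP, and every other level is a single point on those geometries. How high is the barrier on these geometries, level by level? What energy separates the two sides? By how much does each barrier differ from the one at the geometry's own level?

The level is B3LYP-D3(BJ)/def2-SVP in the gas phase and the energies are given in electronic energy, unless something else is named; a barrier is counted from the reactant at its lowest located minimum.

The climb from the reactant to the saddle point comes out as a barrier in electronic energy above the reactant at its lowest located minimum at B3LYP-D3(BJ)/def2-SVP in the gas phase that comes to 39.1 kcal/mol. Keeping the functional and taking the second basis set, the calculation arrives at a barrier in electronic energy above the reactant at its lowest located minimum at B3LYP-D3(BJ)/def2-TZVP//B3LYP-D3(BJ)/def2-SVP in the gas phase that comes to 38.6 kcal/mol. The second functional on the first basis set yields a barrier in electronic energy above the reactant at its lowest located minimum at PBE0-D3(BJ)/def2-SVP//B3LYP-D3(BJ)/def2-SVP in the gas phase that comes to 38.3 kcal/mol. That same functional on the second basis set gives a barrier in electronic energy above the reactant at its lowest located minimum at PBE0-D3(BJ)/def2-TZVP//B3LYP-D3(BJ)/def2-SVP in the gas phase that comes to 38.0 kcal/mol.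

Now the two sides of the step, in the same order of levels. The computed starting value is a reaction energy of 6.6 kcal/mol in electronic energy between the separate, relaxed molecules of the two sides at B3LYP-D3(BJ)/def2-SVP in the gas phase. Next stands a reaction energy of 5.8 kcal/mol in electronic energy between the separate, relaxed molecules of the two sides at B3LYP-D3(BJ)/def2-TZVP//B3LYP-D3(BJ)/def2-SVP in the gas phase. The third entry is a reaction energy of 7.1 kcal/mol in electronic energy between the separate, relaxed molecules of the two sides at PBE0-D3(BJ)/def2-SVP//B3LYP-D3(BJ)/def2-SVP in the gas phase. The series closes with a reaction energy of 6.5 kcal/mol in electronic energy between the separate, relaxed molecules of the two sides at PBE0-D3(BJ)/def2-TZVP//B3LYP-D3(BJ)/def2-SVP in the gas phase.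

That leaves the shifts of the barrier against the geometry's own level, again in this order. For the second basis set, going from B3LYP-D3(BJ)/def2-SVP to B3LYP-D3(BJ)/def2-TZVP//B3LYP-D3(BJ)/def2-SVP, in electronic energy in the gas phase, moves the barrier, counted from the reactant at its lowest located minimum, by 0.4 kcal/mol, which counts as about the same. For the second functional, going from B3LYP-D3(BJ)/def2-SVP to PBE0-D3(BJ)/def2-SVP//B3LYP-D3(BJ)/def2-SVP, in electronic energy in the gas phase, moves the barrier, counted from the reactant at its lowest located minimum, by 0.8 kcal/mol, which counts as about the same. Finally, with both exchanged, going from B3LYP-D3(BJ)/def2-SVP to PBE0-D3(BJ)/def2-TZVP//B3LYP-D3(BJ)/def2-SVP, in electronic energy in the gas phase, lowers the barrier, counted from the reactant at its lowest located minimum, by 1.1 kcal/mol.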